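Student: When someone quotes the barrier of this step, which number is it, and how many numbers are there?

Tutor: Start with the bonds that the drawing asks for: `c1cc(-[c:1]2nc[cH:3][n:7][n:5]2)co1.CC(C)[C:2]#[CH:8]>>CC(C)[c:2]1[c:1](-c2ccoc2)nc[cH:3][cH:8]1.[N:5]#[N:7]`. Read it atom by atom. C3-C8 and C1-C2 form, and these join the alkyne carbons C8 and C2 to the ring carbons C3 and C1. C3-N7 and N5-C1 break, and N5 and N7 leave the ring as dinitrogen. C2 carries the isopropyl group from start to finish. So what is open? How high is the saddle point between these two ends? Does its height change with the kind of energy we quote? Does it change with the place where we start the count? As drawn, from left to right, this step is a Diels-Alder reaction of a triazine or pyridazine with an alkyne in which dinitrogen leaves in the same kinetic step. From the saddle point the path followed at this level leads down to the aromatic ring and dinitrogen and passes the bicyclic adduct's geometry without stopping at a minimum.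

Let us begin with one agreed form of the height. Here the level is ωB97M-V/def2-TZVP//B3LYP-D3(BJ)/def2-SVP in the gas phase, energies are told in electronic energy and a barrier is measured from the separated molecules, save where something else is named. In that form the saddle point carries a 24.3 kcal/mol barrier at ωB97M-V/def2-TZVP//B3LYP-D3(BJ)/def2-SVP in the gas phase, in electronic energy, above the separated molecules.

Now we walk through the kinds of energy, one at a time. Next on this ladder comes a 24.9 kcal/mol barrier at ωB97M-V/def2-TZVP//B3LYP-D3(BJ)/def2-SVP in the gas phase, in electronic energy with zero-point energy, above the separated molecules. Going from electronic energy to electronic energy with zero-point energy at B3LYP-D3(BJ)/def2-SVP in the gas phase moves the barrier, counted from the separated molecules, by 0.6 kcal/mol: the two values count as about the same. The following rung holds a 24.4 kcal/mol barrier at ωB97M-V/def2-TZVP//B3LYP-D3(BJ)/def2-SVP in the gas phase, in enthalpy, above the separated molecules. Going from electronic energy to enthalpy at B3LYP-D3(BJ)/def2-SVP in the gas phase moves the barrier, counted from the separated molecules, by 0.1 kcal/mol: the two values count as about the same. Then the step shows a 38.2 kcal/mol barrier at ωB97M-V/def2-TZVP//B3LYP-D3(BJ)/def2-SVP in the gas phase, in free energy (harmonic, 1 atm), above the separated molecules. Going from electronic energy to free energy (harmonic, 1 atm) at B3LYP-D3(BJ)/def2-SVP in the gas phase raises the barrier, counted from the separated molecules, by 13.9 kcal/mol. A separate treatment of the low modes gives a 38.9 kcal/mol barrier at ωB97M-V/def2-TZVP//B3LYP-D3(BJ)/def2-SVP in the gas phase, in free energy (low modes after Grimme, 1 atm), above the separated molecules.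

One choice on this ladder remains. The standard state of a free energy for dissolved species is the fixed concentration at which every species is counted. On that footing the step has a 36.3 kcal/mol barrier at ωB97M-V/def2-TZVP//B3LYP-D3(BJ)/def2-SVP in the gas phase, in free energy (harmonic, 1 M), above the separated molecules and a 37.0 kcal/mol barrier at ωB97M-V/def2-TZVP//B3LYP-D3(BJ)/def2-SVP in the gas phase, in free energy (low modes after Grimme, 1 M), above the separated molecules.

From where, then, does the count begin? Up to now it has begun at the separated molecules. The two partners can also sit together as a complex at the reactant end of the path, and that minimum is a starting point of its own. From it the step has a 29.7 kcal/mol barrier at ωB97M-V/def2-TZVP//B3LYP-D3(BJ)/def2-SVP in the gas phase, in electronic energy, above the complex of the two partners. From the same complex the free-energy count holds a 31.6 kcal/mol barrier at ωB97M-V/def2-TZVP//B3LYP-D3(BJ)/def2-SVP in the gas phase, in free energy (low modes after Grimme, 1 atm), above the complex of the two partners. Counted from the complex of the two partners the barrier in electronic energy at B3LYP-D3(BJ)/def2-SVP in the gas phase is 7.0 kcal/mol higher than counted from the separated molecules. One caution: in a basis of this size each partner borrows the other's basis functions once the two are close, which lowers the complex and the transition state by a few kcal/mol against the separated molecules (basis-set superposition).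

Where does the step lead once the saddle point is passed? The step has a reaction energy of -92.0 kcal/mol at ωB97M-V/def2-TZVP//B3LYP-D3(BJ)/def2-SVP in the gas phase, in electronic energy, between the minima at the two ends of the path. The path shows a reaction energy of -88.9 kcal/mol at B3LYP-D3(BJ)/def2-SVP in the gas phase, in electronic energy, between the minima at the two ends of the path.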